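Which bonds change in the step `O=[C:1]1[O:6][CH2:9][CH:8]=[CH:5][C@H:7]1C(F)(F)F>>O=[C:1]=[O:6].FC(F)(F)/[CH:7]=[CH:5]/[CH:8]=[CH2:9]`, and what barrier does the calculation give for it?

A trifluoromethyl group and one hydrogen sit on C7, the stereocentre of the ring, and C7 stands between the carbonyl carbon C1 and the alkene carbon C5. C1 carries the carbonyl oxygen, which has no label, and is also bonded to the ring oxygen O6. O6 is bonded to C9, a methylene carbon with two hydrogens. C9 is joined to C8, and C8 and C5 each bear one hydrogen and share the one carbon-carbon double bond of the ring. The ring has six members: five carbons and one oxygen. As drawn, from left to right, this step is a retro-hetero-Diels-Alder loss of carbon dioxide from a 3,6-dihydro-2-pyranone to a diene.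

Two ring bonds break: C7-C1, between the stereocentre and the carbonyl carbon, and C9-O6, between the methylene carbon and the ring oxygen. The ring is thereby cut into two pieces, and no new pair of atoms is joined. On the smaller piece, O6-C1 rises to a double bond, so C1 ends as the central carbon of `O=[C:1]=[O:6]`, with O6 and the unlabelled oxygen on it. On the four-carbon piece, C7-C5 rises to a double bond, C8-C9 rises to a double bond, and C5-C8 drops to a single bond. This gives the open chain `[CH2:9]=[CH:8]/[CH:5]=[CH:7]/C(F)(F)F`, in which C9 is a terminal methylene carbon and the trifluoromethyl group on C7 stands trans to C8 across the new C7-C5 double bond.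

Electronic energies in the gas phase, barriers from the reactant at its lowest located minimum; both levels on geometries from B3LYP-D3(BJ)/def2-SVP. +5.2 kcal/mol: by so much this step's barrier moves from B3LYP-D3(BJ)/def2-SVP, 40.8 kcal/mol, to ωB97M-V/def2-TZVP, 46.0 kcal/mol. Over 476 steps of the class, computed alike, that change has a median of +5.8 kcal/mol; its middle eight tenths run from +4.9 kcal/mol to +7.3 kcal/mol: this step lies inside that span. In eight of ten or more of these steps the class's median, added to the barrier at B3LYP-D3(BJ)/def2-SVP, gave the barrier at ωB97M-V/def2-TZVP to within 1.5 kcal/mol: on a next step of the class computed alike allow for that much. This step's own sum, 46.6 kcal/mol, misses its barrier at ωB97M-V/def2-TZVP by 0.6 kcal/mol: within the allowance.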